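If I swap the group on the far side of the benzene ring in an aryl nitrile sulfide, how much of that change reaches the barrier for adding propene?

Start with what stays put. Here is one case, the cyclopropyl member, with the reacting atoms numbered: `c1cc([C:5]#[N+:9][S-:3])ccc1C1CC1.C[CH:6]=[CH2:1]>>C[C@H:6]1[S:3][N:9]=[C:5](c2ccc(C3CC3)cc2)[CH2:1]1`. The reacting end of the left-hand molecule is a chain of three atoms, C5, N9 and S3, with a formal plus on N9 and a formal minus on S3. Propene brings C1, its methylene end, and C6, the carbon that carries the methyl group. Two bonds form, C5-C1 and S3-C6. C1-C6 drops to a single bond. C5-N9 is drawn triple on the left and double on the right. The product, as drawn, holds a five-membered ring made of three carbons, a nitrogen and a sulfur. The same labels serve all four members.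

Now for what changes. Beside the cyclopropyl partner `[S-:3][N+:9]#[C:5]c1ccc(C2CC2)cc1` stand the methoxymethyl partner `COCc1ccc([C:5]#[N+:9][S-:3])cc1`, the trifluoroacetyl partner `O=C(c1ccc([C:5]#[N+:9][S-:3])cc1)C(F)(F)F` and the acetoxy partner `CC(=O)Oc1ccc([C:5]#[N+:9][S-:3])cc1`. In each, the varied group stands on the ring carbon opposite the one that carries C5. It is never one of the reacting atoms, and propene is the same every time. The cyclopropyl group is a three-membered carbon ring joined through one of its carbons. The methoxymethyl group reaches the benzene ring through a methylene carbon. The trifluoroacetyl group reaches it through a carbonyl carbon, and the acetoxy group through an oxygen with a carbonyl beyond it. Sorted by what is drawn, the four fall into two pairs: trifluoroacetyl and acetoxy carry a carbonyl group, cyclopropyl and methoxymethyl carry none. A second sorting goes by the atom bound to the benzene ring: oxygen for the acetoxy member, carbon for the other three.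

How high is the barrier in each pair? For the energies, unless something else is named, an energy here is an electronic energy at ωB97M-V/def2-TZVP on geometries from B3LYP-D3(BJ)/def2-SVP in the gas phase, and a barrier is counted from the separated molecules. The two members with a carbonyl group come first: the barrier in electronic energy above the separated molecules at ωB97M-V/def2-TZVP//B3LYP-D3(BJ)/def2-SVP in the gas phase for the trifluoroacetyl member, 8.7 kcal/mol, and that for the acetoxy member, 9.6 kcal/mol, are about the same. The cyclopropyl and methoxymethyl members are next: the barrier in electronic energy above the separated molecules at ωB97M-V/def2-TZVP//B3LYP-D3(BJ)/def2-SVP in the gas phase for the cyclopropyl member, 9.9 kcal/mol, and that for the methoxymethyl member, 9.7 kcal/mol, are about the same. Taking all four at once, the calculation has a range of 1.2 kcal/mol between the lowest and the highest value of the barrier in electronic energy above the separated molecules at ωB97M-V/def2-TZVP//B3LYP-D3(BJ)/def2-SVP in the gas phase in the series. Alongside it stands a range of 1.1 kcal/mol between the lowest and the highest value of the barrier in electronic energy above the separated molecules at B3LYP-D3(BJ)/def2-SVP in the gas phase in the series.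

What else shifts from member to member along with the barrier? Does the reaction energy, the whole way from the two reactants to the ring, shift? In rising order of the reaction energy in electronic energy between the separate, relaxed molecules of the two sides at ωB97M-V/def2-TZVP//B3LYP-D3(BJ)/def2-SVP in the gas phase: the trifluoroacetyl member, -54.8 kcal/mol; the acetoxy member, -52.7 kcal/mol, and the methoxymethyl member, -52.3 kcal/mol, and the cyclopropyl member, -51.8 kcal/mol, about the same.

The remaining questions concern the top of the climb. For these, by bond order is meant the Wiberg bond order in the IAO basis, by charge the IAO charge, at B3LYP-D3(BJ)/def2-SVP. How far have the two new bonds come by that point? The transition state is early in all four members. Looking at the new bonds of the cyclopropyl partner, C5-C1 has covered 29% of the way to its product bond order at the transition state of the cyclopropyl member, and S3-C6 has covered 24% of the way to its product bond order. Turn to the trifluoroacetyl partner and C5-C1 has covered 28% of the way to its product bond order at the transition state of the trifluoroacetyl member, while S3-C6 has covered 23% of the way to its product bond order.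

How far apart are the sulfur and the propene carbon it is reaching for? The computed structures have S3-C6 measuring 2.80 Å at the transition state of the cyclopropyl member and S3-C6 measuring 2.80 Å at the transition state of the methoxymethyl member. For the two members with a carbonyl group, they have S3-C6 measuring 2.81 Å at the transition state of the acetoxy member and S3-C6 measuring 2.83 Å at the transition state of the trifluoroacetyl member.

What about charge on the two propene carbons? The cyclopropyl member has a charge of -0.32 e on C1 at the transition state of the cyclopropyl member and a charge of -0.10 e on C6. The trifluoroacetyl member has a charge of -0.32 e on C1 at the transition state of the trifluoroacetyl member and a charge of -0.09 e on C6.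

One atom remains, the sulfur at the end of the chain. What charge does S3 carry across the four? In rising order of the charge on S3 at the transition state: the cyclopropyl member, 0.00 e, and the acetoxy member, 0.01 e, and the methoxymethyl member, 0.01 e, about the same; the trifluoroacetyl member, 0.04 e.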